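Bonds made and broken in `FC(F)[C:7]#[N+:4][S-:2].C1CC[C:9](=[O:8])C1>>FC(F)[C:7]1=[N:4][S:2][O:8][C:9]12CCCC2`: C7-C9 and S2-O8 are new on the product side, and neither partner loses a bond outright. As drawn, from left to right, this step is a 1,3-dipolar cycloaddition of a nitrile sulfide to a carbonyl group. This way round is one of two ways in which these two partners could add; calculation alone does not settle which way such partners take in an experiment. Left side: `FC(F)[C:7]#[N+:4][S-:2]` is the nitrile sulfide, drawn with a triple bond C7-N4 and with S2 on N4. N4 bears the formal plus charge, S2 the formal minus charge, and C7 carries a difluoromethyl group. Its partner `[O:8]=[C:9]1CCCC1` is cyclopentanone, a five-membered ring of carbons, with C9 as the carbonyl carbon and O8 as the carbonyl oxygen. Right side: `FC(F)[C:7]1=[N:4][S:2][O:8][C:9]12CCCC2`, one neutral molecule with no formal charges drawn. C7-N4 drops to a double bond, and C9-O8 drops to a single bond. The new five-membered ring runs C7, N4, S2, O8, C9, and C7-C9 closes it. Its atoms all come from the two partners: C7, N4 and S2 from the nitrile sulfide, O8 and C9 from cyclopentanone. C9 is now a spiro centre, shared by the new ring and the carbocycle from the ketone. The difluoromethyl group now stands on a ring carbon, C7, and O8 links S2 to C9. Energies, geometries and harmonic frequencies alike come from B3LYP-D3(BJ)/def2-SVP, gas phase; a reaction energy here is the product side's energy less the reactant side's, taken between the separate, relaxed molecules of the two sides; throughout this class two molecules become one; 298.15 K, every species an ideal gas at 1 atm. This step has an electronic reaction energy of -20.9 kcal/mol; in free energy it stands at -3.6 kcal/mol: a correction of +17.3 kcal/mol. Two molecules end as one, so free motion has turned into vibration: the entropy term alone comes to +14.8 kcal/mol; the rest of the correction, +2.5 kcal/mol, is zero-point energy and thermal enthalpy. Over all 22,021 computed steps in which two molecules become one, whatever their class, none larger than 28 non-hydrogen atoms, the correction has a median of +18.1 kcal/mol, and four in five lie between +16.1 kcal/mol and +19.7 kcal/mol; for a step whose class is not counted, that gives: electronic reaction energy plus 18.1 kcal/mol, margin 2.0 kcal/mol. That count is mostly of cycloadditions, though, and a whole class of any kind can lie outside its margin, often at about 15 kcal/mol. Narrowed to this class (63 counted steps) the median correction is +17.1 kcal/mol and four in five fall between +15.7 kcal/mol and +18.1 kcal/mol; this step's own correction lies inside that range. For a further step of the class: add 17.1 kcal/mol to its electronic reaction energy to obtain the one in free energy; margin 1.4 kcal/mol, that range's farthest reach from its median; the margins told here describe the correction's spread, not the reaction energy's accuracy. This step by the coarser rule: -2.8 kcal/mol, against -3.6 kcal/mol from the calculation, a gap of 0.8 kcal/mol, inside that rule's margin of 2.0 kcal/mol. The class's rule yields -20.9 kcal/mol plus 17.1 kcal/mol, that is -3.8 kcal/mol, and leaves 0.2 kcal/mol to the computed -3.6 kcal/mol: inside the class's margin of 1.4 kcal/mol; here the class's rule comes nearer. B3LYP-D3(BJ)/def2-SVP puts this step's electronic reaction energy too high: on the same geometries ωB97M-V/def2-TZVP gives -31.4 kcal/mol.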